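`O=[C:6]1[CH:7]=[C:5](Oc2ccccc2)[C@H:8]1F`

Note to self on this step, written out from the drawing. The reactant is a four-membered ring ketone with one double bond in the ring. The carbonyl carbon C6 is bonded to C7, which carries one hydrogen. C7 is double-bonded to C5, which carries the phenoxy group. C5 is bonded to C8, and C8 carries one hydrogen and the fluorine and closes the ring back to C6. The step as drawn is `O=[C:6]1[CH:7]=[C:5](Oc2ccccc2)[C@H:8]1F>>O=[C:6]=[CH:7]/[C:5](Oc1ccccc1)=[CH:8]/F`.

As drawn, from left to right, this step is an electrocyclic ring opening of a cyclobutenone to a vinylketene.

Reading across the arrow, C6-C8 breaks, C6-C7 rises to a double bond, C5-C8 rises to a double bond and C7-C5 drops to a single bond. One bond breaks and none forms.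

The forecaster reasoned that the fluorine would rotate outward as the ring opens, and that this should ease the break. It reasoned that the phenoxy group on C5 should ease the break as well. The forecaster expected a barrier below that of a bare cyclobutenone. For the reaction energy, the forecaster reasoned that opening the small ring would release energy. It thought the loss of the cyclic enone and the preference of fluorine for a saturated carbon would offset that gain. The forecaster expected a step close to thermoneutral and slightly uphill.

Now for numbers. For what follows, energies are given in electronic energy at ωB97M-V/def2-TZVP//B3LYP-D3(BJ)/def2-SVP in the gas phase, unless something else is named, and a barrier is counted from the reactant at its lowest located minimum. The calculation gives a barrier in electronic energy above the reactant at its lowest located minimum at ωB97M-V/def2-TZVP//B3LYP-D3(BJ)/def2-SVP in the gas phase that comes to 24.8 kcal/mol. Concerning the height of the step, the blind forecast of 23.0 kcal/mol for the barrier in electronic energy above the reactant at its lowest located minimum at ωB97M-V/def2-TZVP//B3LYP-D3(BJ)/def2-SVP in the gas phase came out 1.8 kcal/mol too low, which counts as a hit.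

Next come the other methods, side by side. On the geometries optimised at B3LYP-D3(BJ)/def2-SVP, the saddle point's and those of the minima on both sides, the barrier in electronic energy above the reactant at its lowest located minimum in the gas phase comes to 22.6 kcal/mol at B3LYP-D3(BJ)/def2-SVP, 24.4 kcal/mol at M06-2X/6-311+G(d,p), 25.5 kcal/mol at ωB97X-D/6-311+G(d,p), 27.1 kcal/mol at ωB97X-D/def2-SVP and 24.8 kcal/mol at ωB97M-V/def2-TZVP. Taking the shifts one at a time, set against B3LYP-D3(BJ)/def2-SVP, M06-2X/6-311+G(d,p)//B3LYP-D3(BJ)/def2-SVP raises the barrier, counted from the reactant at its lowest located minimum, by 1.9 kcal/mol, both in electronic energy in the gas phase. Next, set against B3LYP-D3(BJ)/def2-SVP, ωB97X-D/6-311+G(d,p)//B3LYP-D3(BJ)/def2-SVP raises the barrier, counted from the reactant at its lowest located minimum, by 2.9 kcal/mol, both in electronic energy in the gas phase. Then, set against B3LYP-D3(BJ)/def2-SVP, ωB97X-D/def2-SVP//B3LYP-D3(BJ)/def2-SVP raises the barrier, counted from the reactant at its lowest located minimum, by 4.5 kcal/mol, both in electronic energy in the gas phase.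

Continuum solvent models come last, four of them. To start, going from the gas phase to a conductor-like polarizable continuum model of acetonitrile at B3LYP-D3(BJ)/def2-SVP, in electronic energy, moves the barrier, counted from the reactant at its lowest located minimum, by 1.0 kcal/mol, which counts as about the same. With the second model of that solvent, going from the gas phase to the SMD (solvation model based on density) continuum model of acetonitrile at B3LYP-D3(BJ)/def2-SVP, in electronic energy, raises the barrier, counted from the reactant at its lowest located minimum, by 1.7 kcal/mol. Turning to the other solvent, going from the gas phase to a conductor-like polarizable continuum model of toluene at B3LYP-D3(BJ)/def2-SVP, in electronic energy, moves the barrier, counted from the reactant at its lowest located minimum, by 0.5 kcal/mol, which counts as about the same. To finish the set, going from the gas phase to the SMD (solvation model based on density) continuum model of toluene at B3LYP-D3(BJ)/def2-SVP, in electronic energy, raises the barrier, counted from the reactant at its lowest located minimum, by 1.4 kcal/mol.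

That leaves where the step leads. The path ends with a reaction energy of 6.0 kcal/mol in electronic energy between the minima at the two ends of the path at ωB97M-V/def2-TZVP//B3LYP-D3(BJ)/def2-SVP in the gas phase. The same path has a reaction energy of 3.1 kcal/mol in electronic energy between the minima at the two ends of the path at B3LYP-D3(BJ)/def2-SVP in the gas phase. The two sides show a reaction energy of 4.5 kcal/mol in electronic energy between the separate, relaxed molecules of the two sides at ωB97M-V/def2-TZVP//B3LYP-D3(BJ)/def2-SVP in the gas phase. As for the energy of the two sides, the blind forecast of 2.0 kcal/mol for the reaction energy in electronic energy between the separate, relaxed molecules of the two sides at ωB97M-V/def2-TZVP//B3LYP-D3(BJ)/def2-SVP in the gas phase came out 2.5 kcal/mol too low.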